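`CC(C)C[C@H:7]([CH:3]=[CH2:1])[O:8][C:2](C)=[CH2:4]`

One bond has to be made and one has to be broken: C4-C1 forms between the two methylene ends, and O8-C7 breaks at the carbon that carries the isobutyl group. The starting material is the allyl vinyl ether `CC(C)C[C@H:7]([CH:3]=[CH2:1])[O:8][C:2](C)=[CH2:4]`, in which O8 joins the allylic carbon C7 to the vinyl carbon C2. The product is the ketone `CC(C)C/[CH:7]=[CH:3]\[CH2:1][CH2:4][C:2](C)=[O:8]`. Reading the two drawings side by side, C2-O8 rises to a double bond and becomes the carbonyl group. C7-C3 rises to a double bond and becomes the new alkene. C4-C2 drops to a single bond, and C3-C1 drops to a single bond. Six atoms take part, and at the saddle point these reacting atoms form a ring of six atoms in a chair shape.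

The saddle point and the minima on both sides were optimised at B3LYP-D3(BJ)/def2-SVP in the gas phase; the other levels are single points on those structures. How high is the barrier at the geometry's own level? What does each of the other levels make of it? By how much does each number differ from the first?

A word on conventions comes before any energy: what follows is electronic energy at B3LYP-D3(BJ)/def2-SVP in the gas phase wherever nothing else is named, with each barrier counted from the reactant at its lowest located minimum. For the climb from the ether to the chair saddle point, the barrier in electronic energy above the reactant at its lowest located minimum in the gas phase, always with the saddle point and the minima on both sides as optimised at B3LYP-D3(BJ)/def2-SVP, comes to 28.4 kcal/mol at B3LYP-D3(BJ)/def2-SVP, 31.6 kcal/mol at B3LYP/def2-SVP, 27.5 kcal/mol at B3LYP-D3(BJ)/def2-TZVP, 34.7 kcal/mol at ωB97M-V/def2-TZVP, 33.3 kcal/mol at ωB97X-D/6-311+G(d,p) and 35.1 kcal/mol at ωB97X-D/def2-SVP.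

The reaction energy is a separate matter. The geometry's own level yields a reaction energy of -19.6 kcal/mol in electronic energy between the separate, relaxed molecules of the two sides at B3LYP-D3(BJ)/def2-SVP in the gas phase. With the dispersion term left out there is a reaction energy of -19.5 kcal/mol in electronic energy between the separate, relaxed molecules of the two sides at B3LYP/def2-SVP//B3LYP-D3(BJ)/def2-SVP in the gas phase. The triple-zeta basis set on the same functional brings a reaction energy of -19.0 kcal/mol in electronic energy between the separate, relaxed molecules of the two sides at B3LYP-D3(BJ)/def2-TZVP//B3LYP-D3(BJ)/def2-SVP in the gas phase. Next stands a reaction energy of -18.9 kcal/mol in electronic energy between the separate, relaxed molecules of the two sides at ωB97M-V/def2-TZVP//B3LYP-D3(BJ)/def2-SVP in the gas phase. The two remaining levels give a reaction energy of -21.6 kcal/mol in electronic energy between the separate, relaxed molecules of the two sides at ωB97X-D/6-311+G(d,p)//B3LYP-D3(BJ)/def2-SVP in the gas phase and a reaction energy of -21.3 kcal/mol in electronic energy between the separate, relaxed molecules of the two sides at ωB97X-D/def2-SVP//B3LYP-D3(BJ)/def2-SVP in the gas phase.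

Now the shifts in the barrier against the geometry's own level, in the same order. As for the dispersion term, at B3LYP-D3(BJ)/def2-SVP, in electronic energy, the D3(BJ) dispersion term lowers the barrier, counted from the reactant at its lowest located minimum, by 3.2 kcal/mol. With the basis set changed, going from B3LYP-D3(BJ)/def2-SVP to B3LYP-D3(BJ)/def2-TZVP//B3LYP-D3(BJ)/def2-SVP, in electronic energy in the gas phase, moves the barrier, counted from the reactant at its lowest located minimum, by 0.9 kcal/mol, which counts as about the same. Going from B3LYP-D3(BJ)/def2-SVP to ωB97M-V/def2-TZVP//B3LYP-D3(BJ)/def2-SVP, in electronic energy in the gas phase, raises the barrier, counted from the reactant at its lowest located minimum, by 6.3 kcal/mol. Going from B3LYP-D3(BJ)/def2-SVP to ωB97X-D/6-311+G(d,p)//B3LYP-D3(BJ)/def2-SVP, in electronic energy in the gas phase, raises the barrier, counted from the reactant at its lowest located minimum, by 4.8 kcal/mol. Going from B3LYP-D3(BJ)/def2-SVP to ωB97X-D/def2-SVP//B3LYP-D3(BJ)/def2-SVP, in electronic energy in the gas phase, raises the barrier, counted from the reactant at its lowest located minimum, by 6.7 kcal/mol.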